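What stands at the reactant end of the path, before any bond has started to change, and what is drawn at the other end?

The step is drawn as `N#C[C:9]1=[C:1](C#N)[C@:4]2(c3ccc(Cl)cc3)[CH:8]=[CH:6][C@H:11]1[CH2:2][CH2:5]2>>N#C[c:9]1[c:1](C#N)[c:4](-c2ccc(Cl)cc2)[cH:8][cH:6][cH:11]1.[CH2:2]=[CH2:5]`. As drawn, from left to right, this step is a retro-Diels-Alder loss of an alkene from a bicyclooctadiene to an arene.

How is the starting frame built? C4 and C11 are its two bridgeheads, and three two-carbon bridges run between them. One bridge is C1 and C9, joined by a double bond. The second is C8 and C6, also joined by a double bond. The third is C5 and C2, two methylene groups joined by a single bond. C4 is bonded to C1, C8 and C5; C11 is bonded to C9, C6 and C2. Any two bridges close a six-membered ring with the bridgeheads, so the frame holds three such rings.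

What does the frame carry at these atoms? C4 bears a chlorophenyl group, with the chlorine para to the carbon attached to the frame. C11 bears a hydrogen, so the two bridgeheads differ. C1 and C9 each bear a cyano group: C1 stands beside the bridgehead with the aryl group, and C9 beside the bridgehead with the hydrogen. C8 and C6 each bear one hydrogen, with C8 bonded to C4 and C6 bonded to C11. C5 and C2 bear two hydrogens each.

Which bonds break? Two do, C4-C5 and C11-C2, and each joins a bridgehead to the methylene bridge. No new bond forms between atoms that stand apart in the reactant.

What becomes of the two fragments? C2-C5 rises to a double bond, and that pair of carbons leaves as ethene. The other six carbons, C4, C1, C9, C11, C6 and C8, keep their ring, which is the benzene ring of the product. Of its bonds, C1-C9 and C6-C8 are drawn double in the reactant, and C4-C1, C4-C8, C9-C11 and C11-C6 are drawn single; all six are drawn as arene bonds in the product. The substituents stay where they were: the two cyano groups on the neighbouring carbons C1 and C9, and the chlorophenyl group on C4.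

Energies are electronic, at B3LYP-D3(BJ)/def2-SVP in the gas phase, counted from the minimum at the reactant end of the path; how far a bond has come means the share made of its change in Wiberg bond order between the path's two ends. The step has a barrier of 28.2 kcal/mol and a reaction energy of -5.4 kcal/mol. The saddle point has C4-C5 at 2.19 Å (bond order 0.42) and C11-C2 at 2.01 Å (bond order 0.51).

On the mean the two breaking bonds have come 51% of their way at the saddle point; the 43 steps of its class computed alike show a median of 50%, eight of ten between 49% and 50%: this step lies at the upper edge of that span, within a point of its end. These steps split at their median reaction energy, -10.3 kcal/mol: the more downhill half has its saddle points at a median of 49%, the other half at 50%: within a point of each other: in this class the two halves do not part; this step is of the less downhill half. Its class beside two others computed alike, in the order of their median reaction energies; each gives that median and the median of how far the bonds have come at the saddle points: 3,848 steps of the kind a Diels-Alder reaction: -34.9 kcal/mol, 35%; this step's own class, 43 steps: -10.3 kcal/mol, 50%; 408 steps of the kind a cheletropic loss of sulfur dioxide from a 3-sulfolene to a diene: +1.1 kcal/mol, 54%. Eight of ten or more of the steps of this step's class keep within one point of its median; allow for as much on a next step of the class. At the more reliable ωB97M-V/def2-TZVP the median reaction energy for the cheletropic loss of sulfur dioxide from a 3-sulfolene to a diene would be about +14 kcal/mol in place of +1.1 kcal/mol.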